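`O=[C:3]=[CH:6]F.C1COC([CH:7]=[O:1])O1`

Note to self, for when I forget what "the barrier" meant here. This step makes C6-C7 and C3-O1, and nothing gets cut outright: C6-C3 drops to a single bond, and C7-O1 drops to a single bond. In `O=[C:3]=[CH:6]F`, C3 carries its oxygen by a double bond and C6 carries the fluorine. In `[O:1]=[CH:7]C1OCCO1`, C7 is double-bonded to O1 and joined to a five-membered ring with two oxygens. The product `O=[C:3]1[O:1][C@@H:7](C2OCCO2)[C@@H:6]1F` has a four-membered ring with one oxygen in it, and the five-membered ring rides along unchanged. The atoms of the new ring are C3, C6, C7 and O1.

Two molecules, one saddle point. How high is it? Which number do I quote when someone asks for the barrier? How far does that number move with the kind of energy, and how far with the level?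

Fixing terms: unless something else is named, an energy here is an electronic energy at ωB97M-V/def2-TZVP on geometries from B3LYP-D3(BJ)/def2-SVP in the gas phase, and a barrier is counted from the separated molecules. Start from the bare electronic energy: the step has a barrier of 10.1 kcal/mol in electronic energy above the separated molecules at ωB97M-V/def2-TZVP//B3LYP-D3(BJ)/def2-SVP in the gas phase. Next on the ladder comes a barrier of 11.8 kcal/mol in electronic energy with zero-point energy above the separated molecules at ωB97M-V/def2-TZVP//B3LYP-D3(BJ)/def2-SVP in the gas phase. The rung after that is a barrier of 11.0 kcal/mol in enthalpy above the separated molecules at ωB97M-V/def2-TZVP//B3LYP-D3(BJ)/def2-SVP in the gas phase. Moving to free energy, the harmonic treatment gives a barrier of 24.1 kcal/mol in free energy (harmonic, 1 atm) above the separated molecules at ωB97M-V/def2-TZVP//B3LYP-D3(BJ)/def2-SVP in the gas phase.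

Reminder on the soft modes: the treatment after Grimme gives each vibration an entropy between that of a harmonic oscillator and that of a free rotor, closer to the rotor the softer the vibration, while zero-point energy and enthalpy stay harmonic. With that treatment the step has a barrier of 24.8 kcal/mol in free energy (low modes after Grimme, 1 atm) above the separated molecules at ωB97M-V/def2-TZVP//B3LYP-D3(BJ)/def2-SVP in the gas phase.

The standard state is the last thing to vary on this ladder. The harmonic treatment then has a barrier of 22.2 kcal/mol in free energy (harmonic, 1 M) above the separated molecules at ωB97M-V/def2-TZVP//B3LYP-D3(BJ)/def2-SVP in the gas phase. The treatment after Grimme has a barrier of 22.9 kcal/mol in free energy (low modes after Grimme, 1 M) above the separated molecules at ωB97M-V/def2-TZVP//B3LYP-D3(BJ)/def2-SVP in the gas phase.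

Now the same geometries under other levels. The barrier in electronic energy above the separated molecules in the gas phase, always with the saddle point and the minima on both sides as optimised at B3LYP-D3(BJ)/def2-SVP, comes to 5.8 kcal/mol at B3LYP-D3(BJ)/def2-SVP, 4.6 kcal/mol at B3LYP-D3(BJ)/6-31G(d), 11.3 kcal/mol at M06-2X/def2-TZVP, 11.8 kcal/mol at ωB97X-D/def2-TZVP and 10.1 kcal/mol at ωB97M-V/def2-TZVP.

Three of these also come as shifts against the geometry's own level. Staying with the same functional, in electronic energy in the gas phase, the change from B3LYP-D3(BJ)/def2-SVP to B3LYP-D3(BJ)/6-31G(d)//B3LYP-D3(BJ)/def2-SVP lowers the barrier, counted from the separated molecules, by 1.2 kcal/mol. Switching functional and basis, in electronic energy in the gas phase, the change from B3LYP-D3(BJ)/def2-SVP to M06-2X/def2-TZVP//B3LYP-D3(BJ)/def2-SVP raises the barrier, counted from the separated molecules, by 5.5 kcal/mol. And for the remaining one, in electronic energy in the gas phase, the change from B3LYP-D3(BJ)/def2-SVP to ωB97X-D/def2-TZVP//B3LYP-D3(BJ)/def2-SVP raises the barrier, counted from the separated molecules, by 6.0 kcal/mol.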